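Methyl groups sit on the atoms flanking the bond that joins a benzene ring to a pyrazole ring in the amide drawn here: `O=C(c1c[n:4][n:5](-[c:7]2[c:9]([CH3:2])ccc[c:1]2[CH3:6])[c:3]1[CH3:8])Nc1ccc2c(cccc2)n1`. Around N5-C7, C1 bears a methyl group, C9 bears a methyl group, C3 bears a methyl group and N4 is bare. The benzene ring carries only hydrogen at its remaining positions. The pyrazole ring holds a carboxamide on the carbon next to C3, and the amide nitrogen carries a quinoline ring, whose atoms lie several bonds away from N5-C7. No bond forms or breaks: this is the passage of two joined aromatic rings through a common plane. Going through the plane brings C3 past C9 and N4 past C1. The drawing leaves several matters open. How far do the rings swing between the minima and the saddle? Does the bond about which they turn stretch on the way, and does the benzene ring bend back at its edge? Which atoms come nearest on each edge of the passage, and does a methyl hydrogen meet another methyl hydrogen or a bare ring nitrogen? What energy does the passage cost, and do the end forms differ? The account follows the turn from the form it leaves, through the transition state, to the form it reaches, and the shape comes before the energies. Both geometries and energies rest on a neural network potential named OrbMol v2. The angle between the two ring planes goes from about 80° in the form it leaves to 8° at the saddle point and to about 85° in the form it reaches. The dihedral angle C3-N5-C7-C1 measures 177° in the transition state. N5-C7 is 1.43 Å in the form it leaves, 1.46 Å at the saddle point and 1.43 Å in the form it reaches, and the angle N5-C7-C1 is 118° in the form it leaves, 117° in the transition structure and 118° in the form it reaches. The potential mimics ωB97M-V with def2-TZVPD. On the edge where C3 faces C9, the closest contact at the saddle point is H8···H2 at 1.94 Å; on the edge where N4 faces C1, the closest contact at the saddle point is N4···H6 at 2.40 Å. H8 belongs to the methyl group on C3, H2 to that on C9 and H6 to that on C1. Gas-phase electronic energy is meant, counted from the first minimum. The path crosses a saddle point 32.4 kcal/mol above the start. A single initial conformer underlies the barrier. End minus start comes to 0.0 kcal/mol, and the two count as level. A turn in the opposite sense is equivalent in the drawing, as one ring is symmetric about the axis, and was not computed.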